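The bonds to be made and broken can be read straight off the drawing: `C[C@:4]1(c2cccc([N+](=O)[O-])c2)[CH:2]=[CH:7][CH2:5][S:9]1(=O)=O>>C/[C:4](c1cccc([N+](=O)[O-])c1)=[CH:2]\[CH:7]=[CH2:5].O=[S:9]=O`. C4-S9 and C5-S9 break, so the sulfur leaves the ring as sulfur dioxide, and no new bond forms between atoms that start apart. The rest is a reshuffle in the carbon chain. C4-C2 rises to a double bond, C7-C5 rises to a double bond, and C2-C7 drops to a single bond.

The starting material is a five-membered ring of four carbons and one sulfur. S9 carries two oxygens and is bonded to C4 and C5. C2 and C7 are the alkene carbons, each with one hydrogen. C5 is a plain methylene. C4 is the substituted corner: it carries a methyl group and a phenyl ring with a nitro group meta to the point of attachment, and it is a stereocentre as drawn. The two bonds that break therefore differ as drawn, one on a carbon with two hydrogens and the other on a carbon with no hydrogen at all. The four carbons C4, C2, C7 and C5 run as an unbroken chain through the ring, and that chain is what remains as the diene when S9 goes with both its oxygens. In the product, C4 is an alkene carbon holding the methyl group and the aryl ring, so the stereocentre is gone, and C5 is the terminal methylene. None of the bonds of the aryl ring, the nitro group or the methyl group changes.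

How high is the pass for this step? Each number in a solvent rests on single points at the gas-phase geometries, in electronic energy at B3LYP-D3(BJ)/def2-SVP, and is set against the gas phase; the barrier is counted from the minimum at the reactant end of the path; up to 0.5 kcal/mol counts as about the same. The calculation gives this step a barrier of 18.6 kcal/mol in the gas phase. In acetonitrile the conductor-like model raises the barrier by 1.0 kcal/mol and SMD raises it by 0.9 kcal/mol. In toluene the conductor-like model raises the barrier by 0.6 kcal/mol and SMD raises it by 0.4 kcal/mol: the second counts as about the same as in the gas phase. Acetonitrile and toluene leave the barrier about where the other does, 0.4 kcal/mol apart, both in the conductor-like model. C4 and C5 are the two carbons that give up their bonds to S9. The charges are IAO charges. The labelled atoms are C4, C2, C7, C5 and S9 of the ring as drawn: C4-S9 and C5-S9 break, C4-C2 and C7-C5 each rise to a double bond, and C2-C7 drops to a single bond. The labelled atoms bear 0.63 e less charge, whatever its sign, at the transition state than at the reactant end of the path. Of every 100 steps computed alike whose labelled atoms bear over 0.10 e less charge, signs aside, at the transition state, acetonitrile in the conductor-like model lowers the barrier in 31, leaves it about the same in 35 and raises it in 34: this step is one of the 34 with the higher barrier; in SMD acetonitrile raises this step's barrier. With the geometries unchanged, a better level, ωB97M-V/def2-TZVP, gives this step a gas-phase barrier of 33.1 kcal/mol.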